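Question: how does the hydroxyl group of `C[C:4]([CH2:1][OH:3])=[C:6](O)O` move from C1 to C6 to give `C=C(C)C(O)(O)O`, how high is the climb, and what does the saddle point look like?

The forecaster thought at once of a hydroxyl group shifting across an allyl frame. The drawn structures show the following. O3 stands on the methylene carbon C1, which is joined to C4. C4 carries a methyl group and a double bond to C6, and C6 bears two hydroxyl groups. In the product O3 stands on C6, which then has three hydroxyl groups, and C1 has become a terminal methylene end. In the labelled reaction `C[C:4](=[C:6](O)O)[CH2:1][OH:3]>>C[C:4]([C:6](O)(O)[OH:3])=[CH2:1]`, C1-O3 breaks and C6-O3 forms. C6-C4 drops to a single bond, while C1-C4 rises to a double bond. The reacting atoms C1, C4, C6 and O3 make a ring of four atoms at the transition state.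

The forecaster reasoned that a neutral migration through so small a ring would be geometrically awkward and electronically disfavoured. It pictured O3 leaving like a hydroxide over a partly cationic three-carbon unit. The two hydroxyl groups on C6 were expected to steady that cationic character, so the forecaster thought that the barrier should be eased by them. The forecaster judged that separating charge without a surrounding medium would still be costly, and its guess for the barrier was set on that balance. To the forecaster the bridge looked symmetric, so both partial bonds should be stretched to like lengths, and the forming bond was expected to be the slightly shorter of the two. The saddle point was expected to be central.

Now the calculation, beginning with geometry. In the reactant minimum the bond to be given up is C1-O3, found as C1-O3 at 1.43 Å at the reactant end of the path. The optimised saddle point has C1-O3 at 2.15 Å at the transition state. On this breaking bond, the forecast of 2.05 Å for C1-O3 came out 0.10 Å too short, which counts as a hit. The new bond appears there as C6-O3 at 2.22 Å, and it ends as C6-O3 at 1.39 Å at the product end of the path. The blind forecast of 2.00 Å for C6-O3 at the transition state came out 0.22 Å too short. The guess that the forming bond would be the slightly shorter of the two did not hold: it is the longer one at the saddle point.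

The next question is how far each bond has come. A word on definitions: bond orders are Wiberg bond orders in the IAO basis and charges are IAO charges, at B3LYP-D3(BJ)/def2-SVP. By this count C1-O3 has made 63% of its change in bond order at the transition state, whereas C6-O3 has made 26% of its change in bond order. Across the pair, on average the two forming and breaking bonds stand at 44% of their change in bond order. As for where the saddle point lies on the path, the blind forecast that the transition state would be central holds: the saddle point is central.

What remains is the height of the climb. For the convention, energies are given in electronic energy at M06-2X/def2-TZVP//B3LYP-D3(BJ)/def2-SVP in the gas phase, unless something else is named, and a barrier is counted from the minimum at the reactant end of the path. The calculation finds a barrier of 61.5 kcal/mol in electronic energy above the minimum at the reactant end of the path at M06-2X/def2-TZVP//B3LYP-D3(BJ)/def2-SVP in the gas phase. Against that figure, the blind forecast of 42.0 kcal/mol for the barrier in electronic energy above the minimum at the reactant end of the path at M06-2X/def2-TZVP//B3LYP-D3(BJ)/def2-SVP in the gas phase came out 19.5 kcal/mol too low.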